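`C[C@@:8]1(c2ccc(C(F)(F)F)cc2)[CH:9]=[CH:6][CH2:2][S:7]1(=O)=O`

Notes on this one, for later: C8 carries a methyl group and a para-trifluoromethylphenyl ring, C2 is a methylene, and both of them are bonded to a sulfonyl sulfur, S7, with its two oxo oxygens. The reaction as drawn is `C[C@@:8]1(c2ccc(C(F)(F)F)cc2)[CH:9]=[CH:6][CH2:2][S:7]1(=O)=O>>C/[C:8](c1ccc(C(F)(F)F)cc1)=[CH:9]/[CH:6]=[CH2:2].O=[S:7]=O`. The step drawn here, read from left to right, is a cheletropic loss of sulfur dioxide from a 3-sulfolene to a diene.

The left side is a single molecule, a five-membered ring made up of C8, C9, C6, C2 and S7. C9 and C6 are the two alkene carbons of that ring, each with one hydrogen; C9 is bonded to C8, and C6 is bonded to C2. C8 is drawn as a stereocentre with four different partners. The right side is two molecules. One is sulfur dioxide, where S7 has only its oxygens as partners. The other is an open-chain diene with the carbon sequence C8, C9, C6, C2.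

Two bonds break: C8-S7 and C2-S7. The drawing has no bond between two atoms that were unbonded on the left; what is new lies in the carbon chain. C8-C9 rises to a double bond, C6-C2 rises to a double bond, and C9-C6 drops to a single bond. The aryl ring now sits directly on one end of the diene, at C8, which is an alkene carbon and no longer a stereocentre. The other end, C2, is a bare methylene end. Across C8-C9 the product is drawn with the methyl group and C6 trans to each other.

The two levels differ in how the energy is computed, not in the structures: the geometries are those of B3LYP-D3(BJ)/def2-SVP; electronic energies in the gas phase are used throughout; reaction energies are differences between the separate, relaxed molecules of the two sides. This step's reaction energy reads 6.5 kcal/mol at B3LYP-D3(BJ)/def2-SVP and 8.1 kcal/mol at B3LYP-D3(BJ)/def2-TZVP; the shift is +1.6 kcal/mol. In this class, with 493 steps counted, the shift has a median of +4.1 kcal/mol, eight of ten from +2.3 kcal/mol to +5.6 kcal/mol; among those counted, this step lies under that span. On a further step of the class, its reaction energy at B3LYP-D3(BJ)/def2-SVP plus 4.1 kcal/mol stands for the one at B3LYP-D3(BJ)/def2-TZVP, usually to within 1.8 kcal/mol (how far that span reaches from its median); such a margin covers the move from one level to the other and says nothing of the error left at the second. This step by the rule: 6.5 kcal/mol plus 4.1 kcal/mol comes to 10.6 kcal/mol, where B3LYP-D3(BJ)/def2-TZVP gives 8.1 kcal/mol; the two values lie 2.5 kcal/mol apart, outside the margin.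

How often such an estimate holds was counted on some computed cases of the class; for further cases it may hold less often.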